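The forecaster saw the structures and was told which bonds change; it saw no number of the calculation. The reaction as drawn is `c1ccccc1CN1C(=O)c2c(C1=O)c(N)c([C:8]([O-:6])=O)nc2C.[CH2:2](C=C)[Br:4]>>c1cccc(c1)CN1C(c2c(C1=O)c(nc(c2N)[C:8]([O:6][CH2:2]C=C)=O)C)=O.[Br-:4]`.

The step is a displacement of halide from an alkyl halide by a carboxylate.

What can be read off the drawing? The two reactants are the substrate, which carries the carboxylate group, and the allyl bromide. In the substrate O6 sits on C8, and in the allyl bromide C2 carries Br4. O6-C2 forms and C2-Br4 breaks.

How high should the barrier be? The forecaster reasoned that the vinyl group beside C2 would ease the transition state. It expected C2 to be open to attack from the back. The forecaster also reasoned that sharing the charge over two oxygens would make the carboxylate a weak nucleophile. It thought that the electron-poor ring would draw on that charge too. The neighbouring amino group was thought to make the anion less available for attack. From these opposing pulls the forecaster inferred one figure for the barrier.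

How far should the two bonds be stretched at the transition state? The forecaster reasoned that bromide would carry its charge well, so the step should give off energy. The transition state should then come somewhat early. The forecaster expected C2-Br4 to be stretched beyond its normal length. It expected O6-C2 to stay well beyond a normal single bond, with the oxygen only partly bonded.

Now the height of the barrier. A neural network potential named OrbMol v2 gave both energies and geometries. Here, the scale is gas-phase electronic energy, from the complex of the two partners, unless said otherwise. This step has a barrier that comes to 15.6 kcal/mol. The blind guess of 14.0 kcal/mol for the barrier was 1.6 kcal/mol too low. The path started from one initial conformer.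

What do the bonds look like at the saddle point? In what comes next, GFN2-xTB gave the Wiberg bond orders and the charges. The saddle point carries O6-C2 with a bond order of 0.35 at the saddle point, C2-Br4 with a bond order of 0.41 and C8-O6 with a bond order of 1.41.

Where does the charge go? The substrate has given up charge at the transition state, and the allyl bromide has taken up charge at the saddle point.

Now the bond that breaks. The calculation sets C2-Br4 measuring 1.98 Å at the reactant end beside C2-Br4 of length 2.56 Å in the transition structure. The forecast of 2.32 Å for C2-Br4 came out 0.24 Å too short.

The new bond remains. The product has O6-C2 measuring 1.47 Å in the path's last minimum, beside O6-C2 of length 1.97 Å in the transition structure. The forecast of 2.03 Å for O6-C2 lay 0.06 Å too long. The potential stands in for ωB97M-V in def2-TZVPD.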